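Read as drawn, the reaction `COC(OC)/[CH:4]=[CH:1]/[CH2:3][B:8](C)C>>COC(OC)[C@@H:4]([CH:1]=[CH2:3])[B:8](C)C` has boron at one end of its three reacting carbons and an acetal carbon at the other. As drawn, from left to right, this step is a 1,3-borotropic shift of an allylboron compound. The reactant is an open-chain molecule whose reacting unit runs C3, C1, C4. C3 is a methylene carbon, bonded to C1 and to B8. B8 is three-coordinate and bears two methyl groups besides C3. C1 and C4 are joined by the double bond, which is drawn trans, and each of them bears one hydrogen. C1 carries no substituent beyond that hydrogen and its two chain neighbours. C4 carries the dimethoxymethyl group, a carbon with one hydrogen and two methoxy groups, attached to C4 through a carbon-carbon bond. The two oxygens are bound to the acetal carbon, and neither is bonded to a reacting atom. The two methyl groups on B8, the methoxy groups and the acetal carbon keep their bonds from one side of the arrow to the other. One bond forms, one breaks and two change order. B8-C4 forms and B8-C3 breaks, so boron leaves the methylene end of the chain and arrives at the carbon bearing the acetal group. C3-C1 rises to a double bond, and C1-C4 drops to a single bond. New in the product are the B8-C4 bond and the terminal C3-C1 double bond: C3 now bears two hydrogens, C1 bears one, and C4 is a stereocentre bearing hydrogen, boron, the acetal carbon and the vinyl group, drawn as a single configuration. Counted from the reactant at its lowest located minimum: electronic energies, gas phase, geometries from B3LYP-D3(BJ)/def2-SVP throughout. +1.3 kcal/mol: by so much this step's barrier moves from M06-2X/def2-TZVP, 9.9 kcal/mol, to ωB97M-V/def2-TZVP, 11.2 kcal/mol. Among the 49 steps of its class computed alike the median move is +1.6 kcal/mol; between +1.3 kcal/mol and +1.7 kcal/mol lie eight of ten: this step lies at the lower edge of that span. What to allow for on a next step of this class computed alike: 0.3 kcal/mol around the barrier at M06-2X/def2-TZVP with the class's median added, as in eight of ten or more of these steps. On this step itself 9.9 kcal/mol with the median added gives 11.5 kcal/mol, 0.3 kcal/mol from the 11.2 kcal/mol at ωB97M-V/def2-TZVP: within that allowance; with nothing added the two barriers lie 1.3 kcal/mol apart; this step is itself among the 49 steps counted.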